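Look first at what is drawn. The nitrone `COC(=O)C[N+:8](=[CH2:1])[O-:6]` has C1 carrying just two hydrogens, double-bonded to N8. N8 also holds O6, which bears the formal negative charge, and a methylene that leads to a methyl ester. The alkene `C[CH:9]=[CH2:2]` has two different ends: C2 carries two hydrogens, and C9 carries the methyl group. C1 and O6 each have to pick up one alkene carbon, and that can happen in two ways. In `COC(=O)C[N+:8](=[CH2:1])[O-:6].C[CH:9]=[CH2:2]>>COC(=O)C[N:8]1[CH2:1][CH2:2][C@H:9](C)[O:6]1`, C1-C2 and O6-C9 form: the substituted carbon ends up at oxygen. In `COC(=O)C[N+:8](=[CH2:1])[O-:6].C[CH:9]=[CH2:2]>>COC(=O)C[N:8]1[CH2:1][C@H:9](C)[CH2:2][O:6]1`, C1-C9 and O6-C2 form: the substituted carbon ends up at carbon. Either way a ring of five atoms closes: N8, C1, the two alkene carbons and O6. C1-N8 drops to a single bond, and C2-C9 drops to a single bond. Each arrangement comes in an exo and an endo form. The four products are `COC(=O)CN1CC[C@H](C)O1` on the exo substituted carbon at oxygen path, `COC(=O)CN1C[C@H](C)CO1` on the exo substituted carbon at carbon path, `COC(=O)CN1CC[C@@H](C)O1` on the endo substituted carbon at oxygen path and `COC(=O)CN1C[C@@H](C)CO1` on the endo substituted carbon at carbon path. Within each arrangement the exo and endo products are drawn as mirror images, but the hand shown is arbitrary: each path gives both enantiomers.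

From the structures alone, the forecaster reasoned that the methyl-bearing carbon would sit more easily at the oxygen end. It argued that the methyl would stabilise a partial positive charge on that carbon. Joining C9 to C1 was thought to bring the methyl close to the ester-bearing group on N8. The forecaster reasoned that a methyl group would bring only matters of space to the endo or exo choice, and that exo would have the lower barrier in each pair. It thought that the endo penalty would be small at oxygen and would grow at carbon. The forecaster expected that the barriers would rise in this order: exo substituted carbon at oxygen, endo substituted carbon at oxygen, exo substituted carbon at carbon, endo substituted carbon at carbon.

For the numbers, unless the sentence names something else, read every energy as electronic energy at ωB97M-V/def2-TZVP on geometries from B3LYP-D3(BJ)/def2-SVP in the gas phase and every barrier as measured from the separated molecules. As to the sequence of the four barriers, the blind forecast that the barriers would rise in the order the exo substituted carbon at oxygen path, the endo substituted carbon at oxygen path, the exo substituted carbon at carbon path and the endo substituted carbon at carbon path holds as far as the calculation tells them apart: in rising order of the barrier in electronic energy above the separated molecules at ωB97M-V/def2-TZVP//B3LYP-D3(BJ)/def2-SVP in the gas phase: the exo substituted carbon at oxygen path, 10.3 kcal/mol; the endo substituted carbon at oxygen path, 12.1 kcal/mol; the exo substituted carbon at carbon path, 13.6 kcal/mol, and the endo substituted carbon at carbon path, 14.2 kcal/mol, about the same.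

Now the transition states. The charges are IAO charges and the bond orders are of Wiberg's kind, in the IAO basis, at B3LYP-D3(BJ)/def2-SVP. The transition state is early in all four paths. On how far the new bonds have come, the two forming bonds have made 35% of their change in bond order on average at the transition state of the exo substituted carbon at oxygen path, and the two forming bonds have made 36% of their change in bond order on average at the transition state of the endo substituted carbon at oxygen path. For the two paths with the substituted carbon at carbon, the two forming bonds have made 38% of their change in bond order on average at the transition state of the exo substituted carbon at carbon path, and the two forming bonds have made 38% of their change in bond order on average at the transition state of the endo substituted carbon at carbon path. The exo forms show a synchronicity of 0.91 at the transition state of the exo substituted carbon at oxygen path and a synchronicity of 0.93 at the transition state of the exo substituted carbon at carbon path. The endo forms show a synchronicity of 0.92 at the transition state of the endo substituted carbon at oxygen path and a synchronicity of 0.92 at the transition state of the endo substituted carbon at carbon path.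

The alkene carbons carry charges of their own at these points. The first path has C9 with a charge of -0.06 e at the transition state of the exo substituted carbon at oxygen path and C2 with a charge of -0.33 e. Its partner at carbon has C9 with a charge of -0.16 e at the transition state of the exo substituted carbon at carbon path and C2 with a charge of -0.23 e. The endo forms give C9 with a charge of -0.06 e at the transition state of the endo substituted carbon at oxygen path and C2 with a charge of -0.33 e. The last of the four has C9 with a charge of -0.16 e at the transition state of the endo substituted carbon at carbon path and C2 with a charge of -0.24 e.

Take the two paths with the substituted carbon at oxygen. The exo substituted carbon at oxygen path is favoured over the endo substituted carbon at oxygen path, of the paths computed: the barrier in electronic energy above the separated molecules at ωB97M-V/def2-TZVP//B3LYP-D3(BJ)/def2-SVP in the gas phase of the exo substituted carbon at oxygen path lies 1.8 kcal/mol below that of the endo substituted carbon at oxygen path. Across the two arrangements of the alkene, the barrier in electronic energy above the separated molecules at ωB97M-V/def2-TZVP//B3LYP-D3(BJ)/def2-SVP in the gas phase of the exo substituted carbon at oxygen path lies 3.3 kcal/mol below that of the exo substituted carbon at carbon path. Set against the fourth path, the barrier in electronic energy above the separated molecules at ωB97M-V/def2-TZVP//B3LYP-D3(BJ)/def2-SVP in the gas phase of the exo substituted carbon at oxygen path lies 3.9 kcal/mol below that of the endo substituted carbon at carbon path.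

Now the products. In rising order of the reaction energy in electronic energy between the separate, relaxed molecules of the two sides at ωB97M-V/def2-TZVP//B3LYP-D3(BJ)/def2-SVP in the gas phase: the endo substituted carbon at oxygen path, -38.3 kcal/mol, and the exo substituted carbon at oxygen path, -38.3 kcal/mol, about the same; the endo substituted carbon at carbon path, -35.2 kcal/mol, and the exo substituted carbon at carbon path, -35.1 kcal/mol, about the same. The small gap between the mirror-image products of that last pair can only come from the conformers computed. Does the reaction energy go along with the barrier here? Among the four paths, in every pair that differs in both, the lower barrier in electronic energy above the separated molecules at ωB97M-V/def2-TZVP//B3LYP-D3(BJ)/def2-SVP in the gas phase goes with the lower reaction energy between the separate, relaxed molecules of the two sides; in one further pair the barrier differs though the reaction energy does not.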